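In `C=C[C:4]#[N+:9][O-:2].CC/[CH:8]=[CH:6]/[N+](=O)[O-]>>C=C[C:4]1=[N:9][O:2][C@@H:6]([N+](=O)[O-])[C@@H:8]1CC`, which bonds have to change, and how high is the barrier?

Start with what must be made. C4-C8 is a new bond, and O2-C6 is a new bond. Neither exists in the two reactants: C4 and O2 are the two ends of the chain C4, N9, O2, while C6 and C8 are the two carbons of the alkene.

Now look at what must give way. Nothing breaks outright. C4-N9 is a triple bond in the reactant and drops to a double bond in the product, and C8-C6 is a double bond that drops to a single bond. N9-O2 is drawn single on both sides of the arrow. The formal charges are another matter: N9 is positive and O2 negative in the reactant, and both atoms are neutral in the product.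

Walk around the atoms and the product takes shape. Go from C4 to N9, on to O2, across to C6, on to C8 and back to C4: that is a five-membered ring with a carbon-nitrogen double bond inside it. The drawing also fixes which end goes where. O2 ends up on C6, the carbon with the nitro group, and C4 ends up on C8, the carbon with the ethyl group. Each of those two carbons keeps one hydrogen and is drawn as a stereocentre in the product.

The reactants pass through one transition state in this step, and there the reacting atoms form a ring of five atoms.

Energies are electronic, at B3LYP-D3(BJ)/def2-SVP; the barrier is counted from the complex of the two partners; each number in a solvent rests on single points at the gas-phase geometries and is set against the gas phase; 0.5 kcal/mol or less counts as about the same. For this transition state the calculation finds a barrier of 18.7 kcal/mol in the gas phase. That saddle point joins C4 to C8 and O2 to C6 in the same step. The conductor-like model lowers the barrier by 2.5 kcal/mol in acetonitrile and lowers it by 1.3 kcal/mol in toluene. C6 carries the nitro group throughout, and C8 carries the ethyl group. SMD lowers the barrier by 2.4 kcal/mol in acetonitrile and lowers it by 0.5 kcal/mol in toluene: the second counts as about the same as in the gas phase. C4 carries the vinyl group throughout. The two continuum models part most for toluene: SMD gives a barrier 0.8 kcal/mol higher than the conductor-like model. N9 and O2 stay bonded to each other from reactant to product. The charges are IAO charges. The labelled atoms are C4, N9 and O2 of the chain and C6 and C8 of the alkene, and at them C4-C8 and O2-C6 form, C4-N9 drops to a double bond and C8-C6 drops to a single bond. At the transition state the labelled atoms bear 0.12 e less charge, signs aside, than at the reactant end of the path. In every 100 steps computed alike whose labelled atoms bear over 0.10 e less charge, signs aside, at the transition state, acetonitrile in the conductor-like model lowers the barrier in 31, raises it in 33 and leaves it about the same in 36: this step belongs to the 31 with the lower barrier; in SMD acetonitrile lowers this step's barrier.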